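Let us begin with what sits on the atoms that will react, and here are the two molecules on the board: `Br[c:1]1o[cH:8][cH:5][cH:4]1` and `Fc1cc(F)cc([CH:3]=[O:2])c1`. In the furan, the bromine sits on C1, and C1 is bonded to the ring oxygen and to C4. The other carbon beside the ring oxygen, C8, carries a hydrogen and is bonded to C5. In the aldehyde, C3 carries a hydrogen and the difluorophenyl ring, and it is double-bonded to O2.

Two furan carbons can take up two aldehyde atoms, and we can pair them in two ways. The ortho pairing joins C1 to C3 and C8 to O2, which puts the bromine-bearing carbon directly beside the aryl-bearing carbon: `Br[c:1]1o[cH:8][cH:5][cH:4]1.Fc1cc(F)cc([CH:3]=[O:2])c1>>Fc1cc(F)cc([C@H:3]2[C@:1]3(Br)O[C@@H:8]([CH:5]=[CH:4]3)[O:2]2)c1`. The meta pairing joins C8 to C3 and C1 to O2: `Br[c:1]1o[cH:8][cH:5][cH:4]1.Fc1cc(F)cc([CH:3]=[O:2])c1>>Fc1cc(F)cc([C@@H:3]2[C@H:8]3O[C@:1](Br)([CH:4]=[CH:5]3)[O:2]2)c1`. In each pairing two bonds form. On every path C4-C5 rises to a double bond and C3-O2 drops to a single bond. Each pairing comes in an endo and an exo form, and that gives us four named paths, all with a ring of six reacting atoms at the transition state.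

The forecaster reasoned that the carbon-carbon bond to C3 would form well ahead of the carbon-oxygen bond to O2. The forecaster thought that positive charge would then build on the furan terminus still waiting for O2. On a meta path that terminus would be C1, where the bromine lone pairs and the ring oxygen could stabilize the charge. On an ortho path the charge would sit on the unsubstituted C8, and the bromine would stand beside the aryl-bearing C3. The forecaster expected an attraction between the difluorophenyl ring and the furan to give endo the edge over exo in each pair. The forecaster expected that the barriers would rise from endo meta through exo meta and endo ortho to exo ortho.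

For the energies, unless the sentence names something else, read every energy as electronic energy at ωB97M-V/def2-TZVP on geometries from B3LYP-D3(BJ)/def2-SVP in the gas phase and every barrier as measured from the separated molecules. The blind forecast that the barriers would rise in the order the endo meta path, the exo meta path, the endo ortho path and the exo ortho path does not hold: in rising order of the barrier in electronic energy above the separated molecules at ωB97M-V/def2-TZVP//B3LYP-D3(BJ)/def2-SVP in the gas phase: the endo ortho path, 22.0 kcal/mol; the endo meta path, 23.1 kcal/mol, and the exo meta path, 23.6 kcal/mol, and the exo ortho path, 23.7 kcal/mol, about the same.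

Now we walk each path to its saddle point, and bond orders are Wiberg bond orders in the IAO basis, at B3LYP-D3(BJ)/def2-SVP. We take endo ortho to begin with, where the optimised structure has C1-C3 at 1.94 Å and C8-O2 at 1.91 Å at the transition state of the endo ortho path. C1-C3 stands at 58% of its change in bond order, and C8-O2 stands at 48% of its change in bond order.

The endo meta saddle point, with the other pairing of atoms, shows C8-C3 at 1.86 Å and C1-O2 at 1.98 Å at the transition state of the endo meta path. There C8-C3 stands at 65% of its change in bond order, and C1-O2 stands at 42% of its change in bond order. At the transition state of the endo meta path, C8-C3 is further along than C1-O2.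

Turning to exo ortho, the calculation has C1-C3 at 2.00 Å and C8-O2 at 1.86 Å at the transition state of the exo ortho path. C1-C3 stands at 56% of its change in bond order, and C8-O2 stands at 51% of its change in bond order. On both ortho paths the new bonds form more nearly in step than the forecaster expected.

Exo meta comes with C8-C3 at 1.88 Å and C1-O2 at 1.96 Å at the transition state of the exo meta path. C8-C3 stands at 64% of its change in bond order, and C1-O2 stands at 42% of its change in bond order.

As for position along the path, the transition state is central in all four paths.

Now we put the two endo structures side by side. The endo ortho path is favoured over the endo meta path, of the paths computed: the barrier in electronic energy above the separated molecules at ωB97M-V/def2-TZVP//B3LYP-D3(BJ)/def2-SVP in the gas phase of the endo ortho path lies 1.1 kcal/mol below that of the endo meta path. Within the ortho pair, the barrier in electronic energy above the separated molecules at ωB97M-V/def2-TZVP//B3LYP-D3(BJ)/def2-SVP in the gas phase of the exo ortho path lies 1.7 kcal/mol above that of the endo ortho path. Across to the other pairing, the barrier in electronic energy above the separated molecules at ωB97M-V/def2-TZVP//B3LYP-D3(BJ)/def2-SVP in the gas phase of the exo meta path lies 1.6 kcal/mol above that of the endo ortho path. Across all four paths we have a range of 1.7 kcal/mol between the lowest and the highest value of the barrier in electronic energy above the separated molecules at ωB97M-V/def2-TZVP//B3LYP-D3(BJ)/def2-SVP in the gas phase in the series.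

What about the far side of each saddle point? The endo ortho path ends at a reaction energy of 0.1 kcal/mol in electronic energy between the separate, relaxed molecules of the two sides at ωB97M-V/def2-TZVP//B3LYP-D3(BJ)/def2-SVP in the gas phase on the endo ortho path. For endo meta we write down a reaction energy of 1.3 kcal/mol in electronic energy between the separate, relaxed molecules of the two sides at ωB97M-V/def2-TZVP//B3LYP-D3(BJ)/def2-SVP in the gas phase on the endo meta path. Exo ortho has a reaction energy of 1.0 kcal/mol in electronic energy between the separate, relaxed molecules of the two sides at ωB97M-V/def2-TZVP//B3LYP-D3(BJ)/def2-SVP in the gas phase on the exo ortho path. Exo meta has a reaction energy of 1.1 kcal/mol in electronic energy between the separate, relaxed molecules of the two sides at ωB97M-V/def2-TZVP//B3LYP-D3(BJ)/def2-SVP in the gas phase on the exo meta path.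

A second set of barriers belongs on the board beside the first. The endo ortho path shows a barrier on the endo ortho path of 21.5 kcal/mol in electronic energy above the separated molecules at B3LYP-D3(BJ)/def2-SVP in the gas phase. Endo meta shows a barrier on the endo meta path of 23.1 kcal/mol in electronic energy above the separated molecules at B3LYP-D3(BJ)/def2-SVP in the gas phase. Exo ortho comes to a barrier on the exo ortho path of 23.0 kcal/mol in electronic energy above the separated molecules at B3LYP-D3(BJ)/def2-SVP in the gas phase. Exo meta comes to a barrier on the exo meta path of 23.5 kcal/mol in electronic energy above the separated molecules at B3LYP-D3(BJ)/def2-SVP in the gas phase.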